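The bonds to be broken in `C1CC([C@@H:9]2[O:4][O:7][O:2][CH2:1]2)C1>>[O:2]=[CH2:1].C1CC(/[CH:9]=[O+:4]\[O-:7])C1` are C9-C1 and O7-O2, and no bond joins two atoms that were apart in the reactant. The step drawn here, read from left to right, is a cycloreversion of a primary ozonide to a carbonyl oxide and a carbonyl compound. The reactant `C1CC([C@H:9]2[CH2:1][O:2][O:7][O:4]2)C1` is a five-membered ring running C9, O4, O7, O2, C1 and back to C9, with three oxygen atoms in a chain and O7 at its centre. C1 is a methylene carbon. C9 bears one hydrogen and a cyclobutyl group and is a stereocentre. In formaldehyde, `[CH2:1]=[O:2]`, O2-C1 rises to a double bond. In the carbonyl oxide `[O-:7]/[O+:4]=[CH:9]\C1CCC1`, C9-O4 rises to a double bond, O4 carries a formal positive charge and the terminal O7 a formal negative charge, and O7 stands cis to the cyclobutyl group across that double bond. Geometries from B3LYP-D3(BJ)/def2-SVP; on them electronic energies in the gas phase, barriers from the reactant at its lowest located minimum. This step's barrier is 17.4 kcal/mol at B3LYP-D3(BJ)/def2-SVP and 17.2 kcal/mol at B3LYP-D3(BJ)/def2-TZVP: it moves by -0.2 kcal/mol. Computed alike, 31 steps of its class show a median move of +0.5 kcal/mol; eight of ten moves range from -0.2 kcal/mol to +1.3 kcal/mol: this step lies at the lower edge of that span. A small median move, +0.5 kcal/mol: the allowance is what to mind; on a next step computed alike the B3LYP-D3(BJ)/def2-SVP barrier and the class's median together estimate the barrier that B3LYP-D3(BJ)/def2-TZVP would give, allowance 0.8 kcal/mol: eight of ten or more of the counted steps lay inside. Left as they are, this step's two barriers are 0.2 kcal/mol apart; after the median is added the sum, 17.9 kcal/mol, stands 0.7 kcal/mol away, within the allowance; here the barrier at B3LYP-D3(BJ)/def2-SVP taken as it is lies nearer than the sum. This step is one of the 31 steps counted.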